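The molecule `c1c[cH:4][c:1]([c:9](c1)[C@@H:11]1C[C@@H](O)CC(O1)=O)-[n:12]1[c:7](-[c:2]2[cH:3]cc(F)cc2)[cH:6]c[c:10]1[CH3:8]` opens at a six-membered lactone ring that holds a hydroxyl group. The ring carbon beside the ring oxygen carries H11 and joins a benzene ring at C9, and the neighbouring benzene carbon C1 holds pyrrole nitrogen N12. The moving part is the N12-C1 bond between the two aromatic rings. The step is a biaryl-type turn through the plane. Next to the axis, C7 bears an aryl ring, C10 bears a methyl group, C4 bears a hydrogen and C9 bears a branched alkyl carbon. The source of both energies and geometries is OrbMol v2 (a neural network potential).

The forecast started from the groups around the axis: both pyrrole positions beside nitrogen were occupied, and the benzene ring had one large ortho group. It placed the rings close to perpendicular at the start, with the cost of flattening far above any conjugation gain, and it allowed a small departure for the asymmetry of the lactone and a weak contact between the fluorophenyl face and that ring. It judged the specified passage the harder of the two, with the methyl group meeting H4 in a moderate clash and the fluorophenyl ring meeting the branched lactone carbon in a severe one. Relief was sought in an edge-on turn of the fluorophenyl ring, the wide exterior angles of the five-membered ring, out-of-plane bending at C1, N12 and C7, and rotation of the lactone to bring H11 toward the incoming ring. These relaxations were taken to soften the clash without removing it. The forecaster therefore committed to a high barrier, almost entirely steric, with most of the strain taken up by in-plane splaying and ring buckling.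

The calculation follows the turn from the starting form to the final form. At the top of the barrier C10 faces C4 and C7 faces C9. The twist about N12-C1 goes from about 80° through 13° at the top of the barrier to about 70°. The guess of 80° for the twist at the start met the computed value. The dihedral angle C10-N12-C1-C9 measures -174° at the top of the barrier. N12-C1 runs from 1.43 Å through 1.45 Å at the top of the barrier to 1.43 Å. The angle C7-N12-C1 goes from 126° in the starting form to 128° at the top of the barrier and to 126° in the final form. Where C10 passes C4, the nearest approach is H8···H4 at 1.85 Å, and where C7 passes C9, C2···H11 closes to 2.10 Å at the top of the barrier. The potential was built to copy ωB97M-V in def2-TZVPD. C7-C2 turns as well on the way. The scale is gas-phase electronic energy, from the starting minimum. The turn meets a 36.0 kcal/mol barrier. The barrier rests on one initial conformer. The guess for the barrier, 27.0 kcal/mol, came out 9.0 kcal/mol too low. Counted from the start, the final form is 1.2 kcal/mol higher, which leaves 34.8 kcal/mol for the reverse step. The passage with C10 facing C9 was not computed.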